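Look at the structures with me. The forecaster thought at once of an amine oxide that falls apart from within. The reactant is `[H]/N=C(/N)[N@@H+]([O-])C(C)(C)N`, and in the labelled form `[H]/N=C(/N)[N@@H+:7]([O-:6])[C:3](C)(C)[NH2:2]` you can pick out the atoms that matter: the oxide oxygen O6 sits on the positively charged N7, N7 is bonded to C3, C3 carries two methyl groups and the amino nitrogen N2, and N2 bears H2. What has to happen? O6-H2 forms, N2-H2 breaks, C3-N7 breaks, and C3-N2 rises to a double bond. The products are the imine `CC(C)=N` and the neutral fragment `[H]/N=C(/N)NO`.

How did the reasoning go from there? The forecaster pictured O6 taking up H2 while the lone pair released on N2 pushes toward C3, and it reasoned that the electron pair of the breaking bond would stay on N7. The forecaster argued that the amidine group on N7 would spread out the charge developing there, and that the methyl groups on C3 would steady the iminium-like character of that carbon. Both effects should ease the barrier, in the forecaster's view. The forecaster reasoned that quenching the charge separation would release energy and pull the saddle point toward the reactant side. Against that, it reasoned that cleaving the bond between C3 and N7 would demand a good deal of stretching of its own. The proton was expected to remain closer to N2 than to O6, with the new bond to oxygen still long. The forecaster concluded that the two influences would offset each other, so that the transition state should be central.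

Now to the calculation, geometry to begin with. Where is the proton at the saddle point? The optimised structure has an O6-H2 distance of 1.54 Å at the transition state, and an N2-H2 distance of 1.10 Å. The forecast of 1.35 Å for O6-H2 was 0.19 Å too short. And the heavy atoms? You start from a C3-N7 distance of 1.64 Å at the reactant end of the path and arrive at a C3-N7 distance of 2.14 Å at the transition state. On that bond, the forecast of 1.95 Å for C3-N7 was 0.19 Å too short.

How high is the climb? A word on conventions: energies are given in electronic energy at ωB97M-V/def2-TZVP//B3LYP-D3(BJ)/def2-SVP in the gas phase, unless something else is named, and a barrier is counted from the minimum at the reactant end of the path. The computed result is a barrier of 9.5 kcal/mol in electronic energy above the minimum at the reactant end of the path at ωB97M-V/def2-TZVP//B3LYP-D3(BJ)/def2-SVP in the gas phase. The blind forecast of 18.0 kcal/mol for the barrier in electronic energy above the minimum at the reactant end of the path at ωB97M-V/def2-TZVP//B3LYP-D3(BJ)/def2-SVP in the gas phase was 8.5 kcal/mol too high.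

How far have the bonds come at that point? Note that charges are IAO charges and bond orders are Wiberg bond orders in the IAO basis, at B3LYP-D3(BJ)/def2-SVP. By that measure C3-N7 has covered 57% of the way to its product bond order at the transition state, whereas O6-H2 has covered 25% of the way to its product bond order. You can also see that the three forming and breaking bonds have made 36% of their change in bond order on average. As for the place of the saddle point along the path, the blind forecast that the transition state would be central does not hold: the saddle point is early.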